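What happens to the bonds in the step `C/[C:3]([OH:5])=[CH:1]/[CH:8]=O>>C[C:3]#[CH:1].O=[CH:8][OH:5]`, and how far is the barrier of such a step corrected, with what margin?

The ring of atoms in which the bonds change is, at the saddle point, a ring of four atoms: C3, O5, C8 and C1, in that order. The bonds that change in this step: a carbon-oxygen bond forms, a carbon-carbon bond breaks, a carbon-oxygen bond breaks and a carbon-carbon double bond becomes a triple bond; the members of its class, steps that start from one molecule, drawn from a public data set and recomputed here, share this pattern. Of a structure only the changing bonds, and which of them have an atom in common, decide on membership; 10 non-hydrogen atoms is the largest member's size.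

The reactant is a chain of four carbon atoms, an enol that ends in an aldehyde group. C3 bears a methyl group and the hydroxyl oxygen O5, and it is double-bonded to C1. C1 bears one hydrogen and is joined by a single bond to C8, the aldehyde carbon, which bears one hydrogen and a doubly bonded oxygen. C8-C1 breaks, and C3-O5 breaks. O5 and C8 share no bond in the reactant; C8-O5 forms. C3-C1 rises to a triple bond. Two molecules result. One is propyne, whose new triple bond joins C3, now bearing only the methyl group besides, and C1, bearing its hydrogen. The other is formic acid, in which C8 now bears O5 as its hydroxyl group.

The two barriers are taken from the minimum at the reactant end of the path; one level serves throughout, B3LYP-D3(BJ)/def2-SVP in the gas phase, for geometries and harmonic frequencies too; in this class one molecule passes through the saddle point. Vibrations keep half a quantum each even at absolute zero: the zero-point energy; its change on the way to the saddle point goes into the barrier. With zero-point energy the barrier of this step reads 92.4 kcal/mol, in electronic energy 95.8 kcal/mol: they differ by the correction, -3.4 kcal/mol. 78 steps of the class are counted: their median correction is -3.4 kcal/mol, and four of five run from -4.2 kcal/mol to -2.4 kcal/mol; this step's correction lies inside that range. The rule to carry over: electronic barrier less 3.4 kcal/mol gives the barrier with zero-point energy, within 1.0 kcal/mol for at least four in five counted steps. 95.8 kcal/mol less 3.4 kcal/mol leaves 92.4 kcal/mol; computed: 92.4 kcal/mol; the gap, 0.0 kcal/mol, lies inside the margin.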